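Nothing is taken on trust here, so begin with what the drawing itself shows. The reactant is `C=[C:6]([N:5]=[C:7](N)N)[NH:8]C`. C6 carries a terminal methylene group, the nitrogen N5 and the methylamino nitrogen N8. N5 is doubly bonded to C7, and C7 bears two amino groups. N8 holds one hydrogen and one methyl group. The product is `C=[C:6]=[N:5][C:7](N)(N)[NH:8]C`. There N8 sits on C7 beside the two amino groups, and C6 stands between the methylene carbon and N5 with a double bond drawn to each.

What has to change can be read from these two drawings. N8-C7 forms. N8-C6 breaks. C7-N5 drops to a single bond, and C6-N5 rises to a double bond. The atoms C6, N5, C7 and N8 make up a ring of four atoms at the transition state, so the methylamino group passes from one carbon to the other across N5.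

Three things are open. Do the two bonds to N8 change at one pace, or one after the other? Where on the path does the transition state lie? How high is the barrier?

Before any number is quoted, its meaning has to be fixed. On the bonds, by bond order is meant the Wiberg bond order in the IAO basis, by charge the IAO charge. On the energies, barriers are counted from the minimum at the reactant end of the path; unless something else is named they are given in electronic energy, in the gas phase, at B3LYP-D3(BJ)/def2-SVP.

Now walk the path from the reactant end. The thing to look at near the start is where N8 stands relative to its two carbons, and what the energy is there. The calculation gives that 2% into the stretch of the path in which the bonds change, the electronic energy at B3LYP-D3(BJ)/def2-SVP in the gas phase stands at 34.8 kcal/mol above the minimum at the reactant end of the path; N8-C7 is 2.27 Å long (bond order 0.07), N8-C6 is 1.45 Å long (0.99).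

The next thing to check is the same pair of distances around the middle of the stretch, with their bond orders beside them. There the calculation finds that 51% into that stretch the energy stands at 53.4 kcal/mol; N8-C7 is 1.64 Å long (bond order 0.70), N8-C6 is 1.56 Å long (0.84).

A sceptic asks for the sequence to be stated outright. As for the sequence, the calculation finds that along the path N8-C6 lags behind N8-C7. To pin that down, N8-C7 reaches half of its change at 35% of the stretch of the path in which the bonds change, while N8-C6 reaches half of its change at 71% of that stretch. Is there a resting place between the two events? According to the calculation, the path runs in two stages through a single transition state, with no minimum between them.

Where, then, is the top? By the calculation, the transition state lies at 72% of the stretch of the path in which the bonds change.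

That leaves the height. For the passage of N8 the calculation gives a 59.7 kcal/mol barrier in electronic energy above the minimum at the reactant end of the path at B3LYP-D3(BJ)/def2-SVP in the gas phase. A second treatment of the energy on the same geometries gives a 56.2 kcal/mol barrier in electronic energy above the minimum at the reactant end of the path at ωB97M-V/def2-TZVP//B3LYP-D3(BJ)/def2-SVP in the gas phase.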